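`[N-:1]=[N+:8]=[O:9].CC(=O)[C:7](C)=[CH2:2]>>CC(=O)[C@@:7]1(C)[O:9][N:8]=[N:1][CH2:2]1`

`[N-:1]=[N+:8]=[O:9].CN(C)C(=O)[C:7](C)=[CH2:2]>>CN(C)C(=O)[C@:7]1(C)[O:9][N:8]=[N:1][CH2:2]1`

The two reactions drawn here belong to one class: read from left to right, each is a 1,3-dipolar cycloaddition of nitrous oxide to an alkene.

Both reactions start from the same nitrous oxide: N1 is the end nitrogen, N8 the central nitrogen and O9 the oxygen. Both alkenes also share the same core: a methylene end, C2, joined by a double bond to C7, and a methyl group on C7. Two bonds form in each reaction, O9-C7 and N1-C2. Neither reaction breaks a bond outright: C7-C2 drops to a single bond, and O9-N8 drops to a single bond.

The one group that changes is the remaining substituent on C7. In the acetyl member it is an acetyl group, so the alkene partner is a ketone. In the dimethylcarbamoyl member it is a dimethylcarbamoyl group, so the partner is an amide whose nitrogen carries two methyl groups. In each case the carbonyl carbon of the group is bonded directly to C7, an atom that gains a bond, and the group's own atoms gain and lose none.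

Each product is a five-membered ring of O9, N8, N1, C2 and C7, with the two nitrogens joined by a double bond. C7 is now a ring carbon carrying the methyl group and the acetyl or dimethylcarbamoyl group.

Both kinds of energy are computed on one set of geometries, optimised at B3LYP-D3(BJ)/def2-SVP, with the harmonic frequencies from there; gaps of 1.0 kcal/mol or less are left uncalled; both members' barriers are counted from the separated molecules; all barriers here come from one level, B3LYP-D3(BJ)/def2-SVP, in the gas phase; the free energies are for 298.15 K, each molecule taken as an ideal gas at 1 atm; at the saddle point the two molecules move as one: of two molecules' translation and rotation only one molecule's is left, and the free energy counts that loss where the electronic energy does not. In electronic energy one finds a barrier of 22.7 kcal/mol for the acetyl member and of 26.2 kcal/mol for the dimethylcarbamoyl member; the gap is 3.5 kcal/mol, and the lower barrier is the acetyl member's. For the acetyl member the barrier in free energy is 34.7 kcal/mol, for the dimethylcarbamoyl member it is 38.4 kcal/mol, a gap of 3.7 kcal/mol with the acetyl member as the lower. Between electronic energy and free energy the two barriers move by +12.0 kcal/mol (the acetyl member) and +12.2 kcal/mol (the dimethylcarbamoyl member); the dimethylcarbamoyl member's barrier less the acetyl member's makes a gap of +3.5 kcal/mol before the change and of +3.7 kcal/mol after, a move of 0.2 kcal/mol. Taking the counted pairs of the class together, 214 pairs of 201 reactions, by size, the median move is 12.1 kcal/mol for a barrier and 0.3 kcal/mol for a gap, and eight gaps of ten move by 0.7 kcal/mol or less; of the 120 pairs whose gap is called in electronic energy, the order in free energy is the same in 103, the reverse in none and too close to call in 17; this pair is one of those counted. If a further pair of this class is in question, the gap in free energy is estimated as the gap in electronic energy, plus or minus 0.7 kcal/mol in eight cases of ten; against a gap's 0.3 kcal/mol, a barrier's own median move is 12.1 kcal/mol: twice as much or more; these numbers leave aside how near the harmonic treatment comes to the truth. This pair's gap moves by 0.2 kcal/mol, within the allowance of 0.7 kcal/mol; the acetyl member has the lower barrier in electronic energy and in free energy alike: the order holds.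

How often such an estimate holds was counted on some computed cases of the class; for further cases it may hold less often.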